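As a synthetic chemist, I start with what hangs on the reacting atoms in `O=[c:4]1[o:8][c:2](-c2cccc(-c3cccc(Cl)c3)c2)[n:7][s:1]1>>O=[C:4]=[O:8].Clc1cccc(-c2cccc([C:2]#[N+:7][S-:1])c2)c1`: C2 bears an aryl group, and C4 bears an oxygen outside the ring, drawn as a carbonyl.

The step drawn here, read from left to right, is a loss of carbon dioxide from a 1,3,4-oxathiazol-2-one to a nitrile sulfide.

The starting material is `O=[c:4]1[o:8][c:2](-c2cccc(-c3cccc(Cl)c3)c2)[n:7][s:1]1`. Its ring has five members: one sulfur, one nitrogen, one oxygen and two carbons. By labels, S1 is bonded to C4, C4 to O8, O8 to C2, C2 to N7, and N7 back to S1. The aryl group on C2 is a benzene ring, and at the meta position of that ring stands a second benzene ring, which has a chlorine at its own meta position.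

Two ring bonds break: C2-O8 and S1-C4. The ring opens into two separate molecules, and the product side has no bond between atoms that were unbonded on the left. One product is `O=[C:4]=[O:8]`, carbon dioxide, made up of C4, its carbonyl oxygen and O8. C4-O8 rises to a double bond, and C4 now has a double bond to each of its two oxygens. The other product is `Clc1cccc(-c2cccc([C:2]#[N+:7][S-:1])c2)c1`, the nitrile sulfide, with the chlorinated biaryl group on C2. In this molecule C2 is joined to N7 by a triple bond as drawn. N7 bears a formal positive charge, and S1, the end atom of the chain, bears a formal negative charge.

The energies are electronic, in the gas phase; one set of geometries, optimised at B3LYP-D3(BJ)/def2-SVP, serves both levels; reaction energies are differences between the separate, relaxed molecules of the two sides. From B3LYP-D3(BJ)/def2-SVP to ωB97M-V/def2-TZVP this step's reaction energy goes from 14.8 kcal/mol to 22.1 kcal/mol: the reaction energy shifts by +7.3 kcal/mol. For this class (261 counted steps), the shift has its median at +7.5 kcal/mol; +6.1 kcal/mol to +9.0 kcal/mol holds eight of ten; this step is among those counted and lies inside that span. For a further step in this class, the class's rule gives that step's reaction energy at ωB97M-V/def2-TZVP as the one at B3LYP-D3(BJ)/def2-SVP plus 7.5 kcal/mol, allowing 1.5 kcal/mol, that span's farthest reach from its median; it is the shift's spread that the margin measures: how near either level comes to the true value is another matter. Worked on this step, 14.8 kcal/mol plus 7.5 kcal/mol makes 22.3 kcal/mol; the value computed at ωB97M-V/def2-TZVP is 22.1 kcal/mol, a gap of 0.2 kcal/mol, inside the margin.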